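Which bonds have to be made and broken in `CC(=O)OC[C:4]1=[CH:9][C@H:8]([SiH3:3])[CH:5]=[CH:2]1>>CC(=O)OC[C:4]1=[CH:2][C@@H:5]([SiH3:3])[CH:8]=[CH:9]1`?

As drawn, from left to right, this step is a [1,5]-sigmatropic shift of a silyl group around a cyclopentadiene ring.

Si3-C5 is the bond to be made and Si3-C8 the bond to be broken. Silicon keeps its three hydrogens and exchanges one ring carbon for another.

What is the reactant? It is a five-membered carbon ring made up of C2, C4, C5, C8 and C9. Its two double bonds are C4-C9 and C5-C2, and the single bond C2-C4 links them. C8 is the one saturated ring carbon. C4 bears the ring's other substituent, a methylene group attached to the oxygen of an acetate ester. C2, C5 and C9 each bear one hydrogen.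

What sits at the two carbons that exchange silicon? C8 bears the silyl group and one hydrogen, and it is bound to C5 and C9 in the ring. C5 bears one hydrogen and is doubly bound to C2. C5 and C8 are direct neighbours in the ring, and the silyl group has to reach the adjacent carbon.

What is new in the product? C5 is now the saturated ring carbon, with the silyl group and its hydrogen. C8-C9 rises to a double bond, and C2-C4 rises to a double bond. C5-C2 drops to a single bond, and C4-C9 drops to a single bond. The ester side chain stays on C4.

How do the two structures relate without their labels? They differ in the stereo mark at the silicon-bearing carbon alone, so the product is the mirror image of the reactant.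

Barriers from the reactant at its lowest located minimum, in electronic energy, in the gas phase, on geometries optimised at B3LYP-D3(BJ)/def2-SVP.

This step's barrier reads 14.8 kcal/mol at B3LYP/def2-SVP and 13.9 kcal/mol at B3LYP-D3(BJ)/def2-SVP, a move by -0.9 kcal/mol.

Of its class 212 steps are computed alike: for them that move has a median of -0.4 kcal/mol, and eight of ten lie between -1.1 kcal/mol and +0.4 kcal/mol: this step lies inside that span.

A small median move, -0.4 kcal/mol: on a next step of this class computed alike allow for 0.8 kcal/mol around the barrier at B3LYP/def2-SVP with the median added: so near the sum came to the barrier at B3LYP-D3(BJ)/def2-SVP in eight of ten or more of these steps.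

Tried on this step: 14.4 kcal/mol expected, 13.9 kcal/mol found at B3LYP-D3(BJ)/def2-SVP: off by 0.5 kcal/mol, inside the allowance.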